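What is the position of the saddle point along the path of the step `O=[S:2]1(=O)[CH2:4][CH:5]=[C:1](c2ncco2)[C@H:7]1c1ccccc1>>O=[S:2]=O.c1ccc(/[CH:7]=[C:1](\c2ncco2)[CH:5]=[CH2:4])cc1`, and how does it stand among the steps of its own class?

The bonds to break are C4-S2 and C7-S2, the two bonds that tie the sulfur atom S2 into the ring. Among the carbons, C4-C5 rises to a double bond, C1-C7 rises to a double bond, and C5-C1 drops to a single bond. The step drawn here, read from left to right, is a cheletropic loss of sulfur dioxide from a 3-sulfolene to a diene.

The reactant `O=[S:2]1(=O)[CH2:4][CH:5]=[C:1](c2ncco2)[C@H:7]1c1ccccc1` is a five-membered ring whose members read round as S2, C4, C5, C1 and C7, with C7 joined back to S2. S2 carries two oxygens, each by a double bond, and has no other substituent. C4 is a methylene carbon bonded to S2 and C5. C5 bears one hydrogen and is drawn with a double bond to C1. C1 bears no hydrogen; its substituent is an oxazole ring, attached through the ring carbon that stands between the ring nitrogen and the ring oxygen. C7 bears one hydrogen and a phenyl group, and it is the stereocentre of the reactant. Of the two carbons bonded to S2, then, C4 carries hydrogens alone and C7 carries the phenyl group, with the oxazole ring on its neighbour C1.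

One product is sulfur dioxide `O=[S:2]=O`, which is S2 with its two oxygens. The other is the diene `[CH2:4]=[CH:5]/[C:1](=[CH:7]/c1ccccc1)c1ncco1`, a chain of four carbons running C4, C5, C1, C7. C4 is now a methylene end, and C5 still bears its one hydrogen. C1 keeps the oxazole ring, and C7 keeps its hydrogen and the phenyl group. C7 is no longer a stereocentre, and the double bond that it shares with C1 is drawn with a defined configuration. The oxazole ring and the phenyl group end up on the two carbons of that one double bond, C1-C7.

A bond's progress is the share made of its change in Wiberg bond order from end to end of the path; the energies, electronic, in the gas phase, at B3LYP-D3(BJ)/def2-SVP, count from the minimum at the reactant end of the path. 17.9 kcal/mol is the barrier, -1.4 kcal/mol the reaction energy. The saddle point in numbers: C4-S2 2.35 Å (bond order 0.31) and C7-S2 2.29 Å (bond order 0.34). 54%: so far, on the mean, the two breaking bonds have come at the saddle point; over 408 steps of the class, computed alike, the median is 54%, and the middle eight tenths run from 50% to 58%: this step lies inside that span. Cut in two at their median reaction energy, +1.1 kcal/mol, these steps stand so: the half with the lower reaction energies has its saddle points at a median of 54%, the other half at 55%: within a point of each other: in this class the two halves do not part; this step is of the half with the lower reaction energies. Beside two other classes computed alike, from the most downhill on, each with its median reaction energy and the median of how far the bonds have come at its saddle points: 258 steps of the kind a 1,3-dipolar cycloaddition of an azomethine ylide to an alkene: -43.0 kcal/mol, 27%; 54 steps of the kind a ring closure of an alpha-diazoimine to a 1,2,3-triazole: -22.4 kcal/mol, 20%; this step's own class, 408 steps: +1.1 kcal/mol, 54%. A next step of this step's class has 4 points to allow for around the class's median: eight of ten or more of its steps keep within that. On the same geometries the more reliable ωB97M-V/def2-TZVP gives this step a barrier of 31.7 kcal/mol and a reaction energy of +10.9 kcal/mol. In electronic energy the step is therefore uphill, not downhill. At ωB97M-V/def2-TZVP the median reaction energy for this step's class would be about +14 kcal/mol in place of +1.1 kcal/mol. At ωB97M-V/def2-TZVP the median reaction energy for the 1,3-dipolar cycloaddition of an azomethine ylide to an alkene would be about -52 kcal/mol in place of -43.0 kcal/mol.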